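The reaction as drawn is `C[C:7](C)=[N:3][NH:8][C:9](=O)O>>C[C:7](C)=[N+:3]([C:9](=O)O)[NH-:8]`. What changes in this step is this: a carbon-nitrogen bond forms and a carbon-nitrogen bond breaks; the class of this step holds steps that start from one molecule, taken from two public data sets and computed anew, that share one pattern of such changes with it. For the class it counts which bonds change and which of them share an atom, nothing else in the molecule; no member has more than 9 non-hydrogen atoms.

Start with what sits on the reacting atoms. The reactant is the hydrazone of acetone with a carboxyl group on its outer nitrogen. C7 is the carbon that comes from acetone: it carries two methyl groups and a double bond to N3. N3 carries no hydrogen and no formal charge, and its two neighbours are C7 and N8. N8 carries one hydrogen and a single bond to C9. C9 is the carbon of the carboxyl group, with one doubly bonded oxygen and one hydroxyl oxygen. The two nitrogens stand side by side, and the carboxyl group sits on the one that carries the hydrogen. No atom of the reactant bears a formal charge. C9 starts on N8, one atom away from N3. In this step N8-C9 breaks and C9-N3 forms, so the carboxyl group ends up on the other nitrogen. The new bond in the product is C9-N3. N3 now bears the carboxyl group and a formal positive charge, and N8 bears its hydrogen and a formal negative charge.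

In this class one molecule passes through the saddle point; its barriers here are measured from the minimum at the reactant end of the path, at B3LYP-D3(BJ)/def2-SVP, gas phase, on that level's own geometries and harmonic frequencies. To the electronic barrier is added the change in zero-point energy, the energy that a molecule's vibrations keep even at absolute zero. This step's barrier: 62.6 kcal/mol in electronic energy, 60.0 kcal/mol with zero-point energy; the correction is -2.6 kcal/mol. Counted over 49 of the class's steps, the correction has a median of -2.2 kcal/mol; the middle four fifths reach from -3.1 kcal/mol to -1.4 kcal/mol; the step told here lies inside that range. An estimate for a further step of the class: its electronic barrier with 2.2 kcal/mol taken off, give or take 0.9 kcal/mol; at least four counted steps in five bear that out. Checked on this step itself: 60.4 kcal/mol from the rule, 60.0 kcal/mol from the calculation, a distance of 0.4 kcal/mol, inside the margin.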